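I start at the reactant end, with both molecules whole, and read the scheme as any bench chemist reads one: `C[C:9]#[N+:7][S-:5].COC[C:8]#[N:2]>>COC[c:8]1[s:5][n:7][c:9](C)[n:2]1`.

The left partner is small. C9 carries a methyl group and is joined by a triple bond to N7, which bears the positive charge. N7 is joined in turn to S5, which bears the negative charge. The right partner has its triple bond between C8 and N2, and C8 carries a methoxymethyl group: a methyl on oxygen, the oxygen on a methylene, the methylene on C8.

As drawn, from left to right, this step is a 1,3-dipolar cycloaddition of a nitrile sulfide to a nitrile.

Comparing the two sides of the arrow shows the job. Two new bonds form. C9-N2 joins the methyl-bearing carbon of the left partner to the nitrogen of the right partner. S5-C8 joins the sulfur to the carbon that holds the methoxymethyl group. The product is a five-membered ring with one sulfur, two nitrogens and two carbons in it, and the methyl and methoxymethyl groups stay on as side groups. Every atom of both partners ends up in that one molecule. C9-N7 and N2-C8 are drawn as triple bonds on the left of the arrow and as ring bonds on the right.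

That is all the drawing gives me. The open points I take one at a time, walking along the path from this end.

Barriers are counted from the complex of the two partners; unless something else is named they are given in electronic energy, in the gas phase, at B3LYP-D3(BJ)/def2-SVP. Bond orders are Wiberg bond orders in the IAO basis.

The atoms to watch are C9 with N2 and S5 with C8, the two pairs that have to end up bonded. 1% into the stretch of the path in which the bonds change, the electronic energy at B3LYP-D3(BJ)/def2-SVP in the gas phase stands at 6.0 kcal/mol above the complex of the two partners; C9-N2 is 2.48 Å long (bond order 0.05), S5-C8 is 2.87 Å long (0.08).

Where does the transition state lie? The transition state comes at 30% of the stretch of the path in which the bonds change.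

How high is it? The calculation finds a barrier of 11.1 kcal/mol in electronic energy above the complex of the two partners at B3LYP-D3(BJ)/def2-SVP in the gas phase. Next to it stands a barrier of 13.4 kcal/mol in electronic energy above the complex of the two partners at ωB97M-V/def2-TZVP//B3LYP-D3(BJ)/def2-SVP in the gas phase.

How far have the bond changes come at that point? Judged by how far the bond changes have come at the transition state, 23% on average (under 40% early, over 60% late), the transition state is early; the per cent of the stretch says where it lies on the way, which is another measure. C9-N2 and S5-C8 are about equally far along at the transition state. The path has a single stage.

How long are C9-N2 and S5-C8 on the far side of the transition state? 75% into the stretch of the path in which the bonds change, the electronic energy at B3LYP-D3(BJ)/def2-SVP in the gas phase stands at 19.1 kcal/mol below the complex of the two partners; C9-N2 is 1.45 Å long (bond order 1.06), S5-C8 is 2.15 Å long (0.83).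

The point at 75% of that stretch is not the path's end: its energy stands 22.7 kcal/mol above the minimum at the product end of the path. The calculation gives a reaction energy in electronic energy between the minima at the two ends of the path at B3LYP-D3(BJ)/def2-SVP in the gas phase that comes to -41.8 kcal/mol.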